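`c1ccc([C:2]#[N+:7][N-:8][C:4](C2CC2)=[CH2:3])cc1`

A phenyl group sits on C2 and a cyclopropyl group on C4 in the reaction `c1ccc([C:2]#[N+:7][N-:8][C:4](C2CC2)=[CH2:3])cc1>>c1ccc([C:2]2=[N:7][N:8]=[C:4](C3CC3)[CH2:3]2)cc1`. The step drawn here, read from left to right, is a 1,5-electrocyclisation of an N-vinyl nitrile imine. The reactant is an open chain of five labelled atoms, running C2, N7, N8, C4, C3, and both of its ends are carbon. At one end, C2 carries the phenyl group and is triply bonded to N7. N7 bears a formal positive charge and N8 a formal negative charge; the two nitrogens are bonded to each other and carry no substituent and no hydrogen. N8 is singly bonded to C4. C4 has three neighbours: N8, the cyclopropyl group and, through a double bond, C3. C3 is the methylene end of the chain, with two hydrogens and no other group. The two chain ends, C2 and C3, share no bond in the reactant. Across the arrow, C2-C3 forms, and no bond breaks as drawn. C4-C3 drops to a single bond, and N8-C4 rises to a double bond. C2-N7 is a triple bond on the left of the arrow and a double bond on the right. No hydrogen moves, and the phenyl and cyclopropyl groups stay on their carbons. The product carries no formal charge and has a new five-membered ring, closed by C2-C3, in which C3 is now a ring methylene. Geometries from B3LYP-D3(BJ)/def2-SVP; on them electronic energies in the gas phase, barriers from the reactant at its lowest located minimum. 16.5 kcal/mol at B3LYP-D3(BJ)/def2-SVP, 15.3 kcal/mol at B3LYP-D3(BJ)/def2-TZVP: this step's barrier moves by -1.2 kcal/mol between the two. For that change the class's median is -1.1 kcal/mol over 52 steps computed alike; eight of ten lie between -1.4 kcal/mol and -0.9 kcal/mol; this step lies inside that span. In eight of ten or more of these steps the class's median, added to the barrier at B3LYP-D3(BJ)/def2-SVP, gave the barrier at B3LYP-D3(BJ)/def2-TZVP to within 0.3 kcal/mol: on a next step of the class computed alike allow for that much. This step's own sum, 15.4 kcal/mol, misses its barrier at B3LYP-D3(BJ)/def2-TZVP by 0.1 kcal/mol: within the allowance; with nothing added the two barriers lie 1.2 kcal/mol apart; this step is itself among the 52 steps counted.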